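`[BH3-:6][NH3+:8].CC(C)(c1ccco1)[CH:4]=[O:1]>>[BH2:6][NH2:8].CC(C)(c1ccco1)[CH2:4][OH:1]`

`[BH3-:6][NH3+:8].CC(C)(c1ccccn1)[CH:4]=[O:1]>>[BH2:6][NH2:8].CC(C)(c1ccccn1)[CH2:4][OH:1]`

One class holds both reactions shown: taken from left to right as drawn, either one is a transfer of two hydrogens from an amine borane to a carbonyl group.

One ring differs between the two structures: the 2-furyl member carries a five-membered ring with one oxygen atom, the 2-pyridyl member a six-membered ring with one nitrogen atom. In each, the ring is attached through the carbon right beside that oxygen or nitrogen. On the left-hand side of both members stands the same amine borane, with H8 on N8 and H6 on B6, beside an aldehyde whose carbonyl carbon C4 is double-bonded to O1 and joined to a carbon bearing two methyl groups and the ring. On the right-hand side stand a boron-nitrogen molecule, B6 bonded to N8 with two hydrogens on each, and a primary alcohol. Two bonds form in both members, H8-O1 and H6-C4, and two break, H8-N8 and B6-H6. C4-O1 drops to a single bond. The ring stands on the carbon next to C4, on the aldehyde at the left and on the alcohol at the right. One carbon thus lies between the ring and C4, and the ring stands on no atom whose bonds change but on a neighbour of one.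

Two reaction energies within 1.0 kcal/mol of each other are too close to call; otherwise the more negative one is named as the lower; in the solvent model no structure is relaxed again: reactants and products stand as optimised in the gas phase; a reaction energy is, for both members, the difference between the separate, relaxed molecules of the two sides, left-hand side subtracted from right-hand side; only the medium changes; the reaction energies stay electronic and at B3LYP-D3(BJ)/def2-SVP.

In the gas phase, -23.9 kcal/mol is computed as the reaction energy of the 2-furyl member, -26.2 kcal/mol as that of the 2-pyridyl member, so that the 2-pyridyl member lies 2.3 kcal/mol lower.

The 2-furyl member has a reaction energy of -17.6 kcal/mol in a conductor-like polarizable continuum model of toluene, the 2-pyridyl member one of -20.1 kcal/mol, so that the 2-pyridyl member lies 2.5 kcal/mol lower.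

The difference, the 2-pyridyl member's reaction energy less the 2-furyl member's, is what a formal exchange would cost or give: the 2-pyridyl member's reaction forwards together with the 2-furyl member's backwards.

The shifts from the gas phase to the conductor-like model of toluene are +6.3 kcal/mol (the 2-furyl member) and +6.1 kcal/mol (the 2-pyridyl member); the difference was -2.3 kcal/mol and becomes -2.5 kcal/mol: a change of 0.2 kcal/mol.

The count for this class covers 271 pairs built from 249 reactions: this change of medium shifts a reaction energy by 5.8 kcal/mol and the difference within a pair by 0.4 kcal/mol, median sizes; in eight pairs out of ten the difference changes by at most 0.7 kcal/mol; ranking is possible in the gas phase for 198 pairs: in the conductor-like model of toluene the ranking comes out the same in 190, opposite in none, too close to call in 8; that count includes this pair.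

For one more pair from the class, no correction is applied: the difference in the gas phase is taken over in the conductor-like model of toluene, and eight times out of ten that misses by 0.7 kcal/mol or less; the lower member stays the lower in 190 of 198 pairs that can be ranked; single reaction energies are shifted at least twice as much, 5.8 kcal/mol against 0.4 kcal/mol in the median; the 0.7 kcal/mol reflects how the differences scatter, not how accurate the continuum model is.

This pair: a change of 0.2 kcal/mol in the difference, within the 0.7 kcal/mol that covers eight pairs in ten; in the gas phase as in the conductor-like model of toluene, the lower reaction energy belongs to the 2-pyridyl member.

How often such an estimate holds was counted on some computed cases of the class; for further cases it may hold less often.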